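Two molecules stand at the reactant end of the path, and the whole step is drawn as `C[Si](C)(C)OC[C:5]#[CH:6].C[BH:8]C>>C[Si](C)(C)OC/[CH:5]=[CH:6]/[B:8](C)C`.

The step drawn here, read from left to right, is a hydroboration of an alkyne by a free monomeric borane, boron and hydrogen adding to one side over four centres.

On the left, the triple bond C6-C5 ends in C6, which carries one hydrogen. C5, its other carbon, carries a methylene group, and that group leads through an oxygen to a trimethylsilyl group. In the borane, B8 carries two methyl groups and H8, three neighbours in all. On the right, B8 stands on C6 and the former H8 stands on C5, and C6-C5 is drawn double. Two bonds form, C6-B8 and C5-H8, and one breaks, B8-H8. The oxygen and the silicon keep their bonds as drawn, and so do the methyl groups on B8. Three questions stay open. Where on the path does the transition state lie, how far have the bonds come there, and do they change together or one after the other?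

Two conventions apply from here on. Bond orders are Wiberg bond orders in the IAO basis and charges are IAO charges. The setting, unless another is named: electronic energy, B3LYP-D3(BJ)/def2-SVP, the gas phase, with a barrier measured from the complex of the two partners. Look at C6-B8, C5-H8 and B8-H8 on the climb. The point at 25% of the stretch of the path in which the bonds change has an electronic energy at B3LYP-D3(BJ)/def2-SVP in the gas phase of 4.2 kcal/mol above the complex of the two partners, with 1.86 Å for C6-B8 (bond order 0.45), 2.06 Å for C5-H8 (0.05), 1.23 Å for B8-H8 (0.85).

Where on the path does the transition state lie? The transition state lies at 32% of the stretch of the path in which the bonds change. The climb to the transition state comes out as a 4.5 kcal/mol barrier in electronic energy above the complex of the two partners at B3LYP-D3(BJ)/def2-SVP in the gas phase. Beside it stands a 5.3 kcal/mol barrier in electronic energy above the complex of the two partners at ωB97M-V/def2-TZVP//B3LYP-D3(BJ)/def2-SVP in the gas phase.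

How far have the three bonds come at the transition state? At the transition state the three forming and breaking bonds stand, on average, at 26% of their change in bond order; under 40% counts as early and over 60% as late, so it is early; the per cent of the stretch measures something else, the place on the way. Now compare C6-B8 with its two partners at that point. C6-B8 is further along than C5-H8 at the transition state, and C6-B8 is further along than B8-H8 at the transition state.

Do the bonds change together or one after the other? Along the path C5-H8 lags behind C6-B8. For each bond the calculation marks a midpoint of its change. C6-B8 reaches half of its change at 32% of the stretch of the path in which the bonds change; C5-H8 reaches half of its change at 47% of that stretch; B8-H8 reaches half of its change at 45% of that stretch. The path has a single stage.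

Next, look at H8 with its neighbours B8 and C5, and at C6-B8 once more. The point at 75% of the stretch of the path in which the bonds change has an electronic energy at B3LYP-D3(BJ)/def2-SVP in the gas phase of 21.9 kcal/mol below the complex of the two partners, with 1.58 Å for C6-B8 (bond order 0.94), 1.13 Å for C5-H8 (0.82), 1.82 Å for B8-H8 (0.10).

At 75% of that stretch the path is not yet at its end: the energy there lies 26.8 kcal/mol above the minimum at the product end of the path. The calculation gives a reaction energy of -48.7 kcal/mol in electronic energy between the minima at the two ends of the path at B3LYP-D3(BJ)/def2-SVP in the gas phase.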